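What the forecaster could see was the drawn reaction, the list of bonds that change, the level of theory and the medium, and what it could not see was any computed number. The reaction as drawn is `N[CH:6]=[O:1].C=[CH:3][NH:9][NH2:8]>>C=[CH:3][CH:6](N)[OH:1].[H]/[N:8]=[N:9]\[H]`. Here partner A is `C=[CH:3][NH:9][NH2:8]`, which bears C3, H8, N8 and N9, and partner B is `N[CH:6]=[O:1]`, which bears O1 and C6. In partner A, C3 is the inner carbon of the vinyl group and is bonded to N9; N9 is bonded to N8, and N8 bears H8. In partner B, C6 carries the amino group and is double-bonded to O1. Two bonds form, C3-C6 and H8-O1, and two break, N9-C3 and N8-H8. N9-N8 rises to a double bond, and C6-O1 drops to a single bond. The atoms C3, C6, O1, H8, N8 and N9 make up the ring of six atoms at the transition state.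

The forecaster reasoned that C3 was the carbon attached to nitrogen and not the nucleophilic terminal carbon. It reasoned that the new carbon-carbon bond would get little help from the nitrogen lone pair. The forecaster assumed that the amino group on C6 would dull the carbonyl. For the barrier it expected a value typical of pericyclic carbon transfers that lack strong polar assistance. The forecaster judged the hydrogen transfer to the carbonyl oxygen to be facile. It expected the carbon-carbon distance to be still long at the transition state and the N8-H8 bond to be only modestly stretched. The forecaster concluded that a long carbon-carbon distance and a clearly stretched N9-C3 bond would make the transition state central.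

In the calculation, the path has a single stage. The level is ωB97M-V/def2-TZVP//B3LYP-D3(BJ)/def2-SVP in the gas phase and the energies are given in electronic energy, unless something else is named; a barrier is counted from the separated molecules. Between the two sides of the equation stands a reaction energy of 31.4 kcal/mol in electronic energy between the separate, relaxed molecules of the two sides at ωB97M-V/def2-TZVP//B3LYP-D3(BJ)/def2-SVP in the gas phase. The price of deforming the partners is the next thing to ask about. The electronic distortion energy of partner B at B3LYP-D3(BJ)/def2-SVP in the gas phase, 25.3 kcal/mol, is smaller than that of partner A, 87.0 kcal/mol. Set against both stands an electronic interaction energy of -36.7 kcal/mol between the two distorted partners at the transition state at B3LYP-D3(BJ)/def2-SVP in the gas phase. The 87.0 kcal/mol of electronic energy to distort partner A, the 25.3 kcal/mol of electronic energy to distort partner B and the electronic interaction energy of -36.7 kcal/mol between them add up to the barrier of 75.6 kcal/mol in electronic energy above the separated molecules at B3LYP-D3(BJ)/def2-SVP in the gas phase. The climb to the saddle point comes out as a barrier in electronic energy above the separated molecules at ωB97M-V/def2-TZVP//B3LYP-D3(BJ)/def2-SVP in the gas phase that comes to 85.9 kcal/mol. The blind forecast of 31.0 kcal/mol for the barrier in electronic energy above the separated molecules at ωB97M-V/def2-TZVP//B3LYP-D3(BJ)/def2-SVP in the gas phase came out 54.9 kcal/mol too low.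

The frontier orbitals of the separated partners offer two pairings, and the gap from the HOMO of partner A to the LUMO of partner B at B3LYP-D3(BJ)/def2-SVP, 6.2 eV, is smaller than the gap from the HOMO of partner B to the LUMO of partner A at B3LYP-D3(BJ)/def2-SVP, 7.8 eV. The bond orders are of Wiberg's kind, in the IAO basis and the charges are IAO charges, at B3LYP-D3(BJ)/def2-SVP. Charge passes between the two: partner A has given up 0.18 e of charge at the transition state, and partner B has taken up 0.18 e of charge at the transition state.

Now the ring itself. For the new carbon-carbon contact, the path ends with a C3-C6 distance of 1.52 Å at the product end of the path and passes through a C3-C6 distance of 1.84 Å at the transition state. The forecast of 2.15 Å for C3-C6 came out 0.31 Å too long. For the hydrogen on N8, the path starts from an N8-H8 distance of 1.03 Å at the reactant end of the path and reaches an N8-H8 distance of 1.15 Å at the transition state. The forecast of 1.15 Å for N8-H8 came out exactly right, which counts as a hit. The link between C3 and N9 starts from an N9-C3 distance of 1.40 Å at the reactant end of the path and reaches an N9-C3 distance of 2.02 Å at the transition state. On the oxygen side, the optimised structure has an H8-O1 distance of 1.33 Å, on the way to an H8-O1 distance of 0.98 Å at the product end of the path.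

The two bonds that stay in place carry a bond order of 1.45 for N9-N8 at the transition state and a bond order of 1.27 for C6-O1. Among the bonds that form, the bond order of C3-C6 at the transition state, 0.58, is larger than that of H8-O1, 0.31. Among those that break, the bond order of N9-C3 at the transition state, 0.45, is smaller than that of N8-H8, 0.59. Measured along the way from reactant to product, C3-C6 has covered 60% of the way to its product bond order at the transition state, and N9-C3 has covered 60% of the way to its product bond order. For the two bonds to H8, N8-H8 has covered 35% of the way to its product bond order, and H8-O1 has covered 34% of the way to its product bond order. On average the four forming and breaking bonds stand at 47% of their change in bond order. On the position of the saddle point along the path, the blind forecast that the transition state would be central holds: the transition state is central.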